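`C[n:8]1[n:3][n:9][c:6](-c2ccc(-c3cccc(C#N)c3)o2)[n:5]1`

Study notes on this tetrazole, starting from the drawing. The methyl group sits on N8, and C6 carries a furan ring. The far side of that furan bears a cyanophenyl ring with its cyano group. The tetrazole ring runs N8, N3, N9, C6, N5, so N5 stands between the methylated nitrogen and the carbon that holds the furan.

The step as drawn: `C[n:8]1[n:3][n:9][c:6](-c2ccc(-c3cccc(C#N)c3)o2)[n:5]1>>C[N-:8][N+:5]#[C:6]c1ccc(-c2cccc(C#N)c2)o1.[N:3]#[N:9]`

As drawn, from left to right, this step is a loss of dinitrogen from a 2,5-disubstituted tetrazole to a nitrile imine.

Reading the drawing, two ring bonds break, C6-N9 and N8-N3. Atoms N3 and N9 leave as `N#N`. The other product is `C[N-:8][N+:5]#[C:6]c1ccc(-c2cccc(C#N)c2)o1`, with C6-N5 drawn as a triple bond, a positive charge on N5 and a negative charge on N8.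

Now the blind forecast, from structures alone. The forecaster reasoned that the saddle point would give up the ring's stabilization with both breaking bonds stretched and the linear dipole unfinished. The forecaster reasoned that the furan at C6 would delocalize the dipole and bring the saddle point down somewhat. The forecaster judged the cyanophenyl ring too remote to matter much. The methyl group on N8 should give only weak help. For the end of the step, dinitrogen should pay back a great deal. The forecaster thought the nitrile imine would be a high-energy dipole with the ring gone. The forecaster expected the products to sit above the tetrazole on the electronic surface. The furan should trim that gap a little.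

Convention for everything below: energies are given in electronic energy at ωB97M-V/def2-TZVP//B3LYP-D3(BJ)/def2-SVP in the gas phase, unless something else is named, and a barrier is counted from the reactant at its lowest located minimum.

How high is the climb? The calculation gives a barrier in electronic energy above the reactant at its lowest located minimum at ωB97M-V/def2-TZVP//B3LYP-D3(BJ)/def2-SVP in the gas phase that comes to 52.0 kcal/mol. The blind forecast of 41.0 kcal/mol for the barrier in electronic energy above the reactant at its lowest located minimum at ωB97M-V/def2-TZVP//B3LYP-D3(BJ)/def2-SVP in the gas phase was 11.0 kcal/mol too low.

What about the starting point? A second zero exists on the path itself, with a barrier in electronic energy above the minimum at the reactant end of the path at ωB97M-V/def2-TZVP//B3LYP-D3(BJ)/def2-SVP in the gas phase that comes to 52.1 kcal/mol.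

Next, the same saddle point under other functionals: on the geometries optimised at B3LYP-D3(BJ)/def2-SVP, the saddle point's and those of the minima on both sides, the barrier in electronic energy above the reactant at its lowest located minimum in the gas phase comes to 43.9 kcal/mol at B3LYP-D3(BJ)/def2-SVP, 51.2 kcal/mol at M06-2X/def2-TZVP, 51.7 kcal/mol at ωB97X-D/6-311+G(d,p), 52.3 kcal/mol at ωB97X-D/def2-TZVP and 52.0 kcal/mol at ωB97M-V/def2-TZVP. Now the shifts against the geometry's own level. Start here: in electronic energy in the gas phase, the change from B3LYP-D3(BJ)/def2-SVP to M06-2X/def2-TZVP//B3LYP-D3(BJ)/def2-SVP raises the barrier, counted from the reactant at its lowest located minimum, by 7.3 kcal/mol. Next, in electronic energy in the gas phase, the change from B3LYP-D3(BJ)/def2-SVP to ωB97X-D/6-311+G(d,p)//B3LYP-D3(BJ)/def2-SVP raises the barrier, counted from the reactant at its lowest located minimum, by 7.8 kcal/mol. Then, in electronic energy in the gas phase, the change from B3LYP-D3(BJ)/def2-SVP to ωB97X-D/def2-TZVP//B3LYP-D3(BJ)/def2-SVP raises the barrier, counted from the reactant at its lowest located minimum, by 8.4 kcal/mol.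

Solvent comes last: going from the gas phase to a conductor-like polarizable continuum model of toluene at B3LYP-D3(BJ)/def2-SVP, in electronic energy, raises the barrier, counted from the reactant at its lowest located minimum, by 1.9 kcal/mol, and going from the gas phase to the SMD (solvation model based on density) continuum model of toluene at B3LYP-D3(BJ)/def2-SVP, in electronic energy, raises the barrier, counted from the reactant at its lowest located minimum, by 2.7 kcal/mol. The second pair reads: going from the gas phase to a conductor-like polarizable continuum model of acetonitrile at B3LYP-D3(BJ)/def2-SVP, in electronic energy, raises the barrier, counted from the reactant at its lowest located minimum, by 3.3 kcal/mol, and going from the gas phase to the SMD (solvation model based on density) continuum model of acetonitrile at B3LYP-D3(BJ)/def2-SVP, in electronic energy, raises the barrier, counted from the reactant at its lowest located minimum, by 4.4 kcal/mol.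

Where does the step lead? The path ends on a 24.1 kcal/mol reaction energy in electronic energy between the minima at the two ends of the path at ωB97M-V/def2-TZVP//B3LYP-D3(BJ)/def2-SVP in the gas phase. The geometry's own level has a 22.0 kcal/mol reaction energy in electronic energy between the minima at the two ends of the path at B3LYP-D3(BJ)/def2-SVP in the gas phase. The calculation also holds a 25.5 kcal/mol reaction energy in electronic energy between the separate, relaxed molecules of the two sides at ωB97M-V/def2-TZVP//B3LYP-D3(BJ)/def2-SVP in the gas phase. The blind forecast of 18.0 kcal/mol for the reaction energy in electronic energy between the separate, relaxed molecules of the two sides at ωB97M-V/def2-TZVP//B3LYP-D3(BJ)/def2-SVP in the gas phase was 7.5 kcal/mol too low.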